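The bond to be made in `CC(C)[C:2]#[N+:8][N-:4][C:1](C1CC1)=[O:6]>>CC(C)[c:2]1[n:8][n:4][c:1](C2CC2)[o:6]1` is C2-O6, and no bond has to be broken. C1-O6 drops to a single bond, and N4-C1 rises to a double bond. The triple bond C2-N8 becomes a bond of the ring. The isopropyl group stands on C2 and the cyclopropyl group on C1, and the bonds to these two groups are drawn alike on both sides. The product carries a five-membered ring.

The step drawn here, read from left to right, is a ring closure of an N-acyl nitrile imine to a 1,3,4-oxadiazole.

The saddle point of this closure and the minima on both sides were optimised at B3LYP-D3(BJ)/def2-SVP, and every other level here is a single point on those geometries. Two things are open. How high is the barrier, and how far does that number differ from level to level?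

The geometry's own level settles the height. What follows is electronic energy at B3LYP-D3(BJ)/def2-SVP in the gas phase, with each barrier counted from the reactant at its lowest located minimum, wherever nothing else is named. The closure of C2-O6 meets a 6.9 kcal/mol barrier at B3LYP-D3(BJ)/def2-SVP in the gas phase, in electronic energy, above the reactant at its lowest located minimum.

What do the single points give on these structures? Taking the basis sets in turn, the calculation arrives at a 5.3 kcal/mol barrier at B3LYP-D3(BJ)/6-31G(d)//B3LYP-D3(BJ)/def2-SVP in the gas phase, in electronic energy, above the reactant at its lowest located minimum. The next basis set brings a 6.9 kcal/mol barrier at B3LYP-D3(BJ)/def2-TZVP//B3LYP-D3(BJ)/def2-SVP in the gas phase, in electronic energy, above the reactant at its lowest located minimum. A change of functional on the basis set of the first single point brings a 7.3 kcal/mol barrier at M06-2X/6-31G(d)//B3LYP-D3(BJ)/def2-SVP in the gas phase, in electronic energy, above the reactant at its lowest located minimum.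

And what separates the two ends of the step, the open chain and the ring? The geometry's own level has a -30.4 kcal/mol reaction energy at B3LYP-D3(BJ)/def2-SVP in the gas phase, in electronic energy, between the reactant and the product, each at its lowest located minimum. In the same order of single points, the first stands at a -33.4 kcal/mol reaction energy at B3LYP-D3(BJ)/6-31G(d)//B3LYP-D3(BJ)/def2-SVP in the gas phase, in electronic energy, between the reactant and the product, each at its lowest located minimum. The second stands at a -29.1 kcal/mol reaction energy at B3LYP-D3(BJ)/def2-TZVP//B3LYP-D3(BJ)/def2-SVP in the gas phase, in electronic energy, between the reactant and the product, each at its lowest located minimum. The third stands at a -39.1 kcal/mol reaction energy at M06-2X/6-31G(d)//B3LYP-D3(BJ)/def2-SVP in the gas phase, in electronic energy, between the reactant and the product, each at its lowest located minimum.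

That leaves the barrier at each single point, set against the barrier at the level where the saddle point was found. How large is each shift? For the first single point, in electronic energy in the gas phase, the change from B3LYP-D3(BJ)/def2-SVP to B3LYP-D3(BJ)/6-31G(d)//B3LYP-D3(BJ)/def2-SVP lowers the barrier, counted from the reactant at its lowest located minimum, by 1.6 kcal/mol. For the second, in electronic energy in the gas phase, the change from B3LYP-D3(BJ)/def2-SVP to B3LYP-D3(BJ)/def2-TZVP//B3LYP-D3(BJ)/def2-SVP moves the barrier, counted from the reactant at its lowest located minimum, by 0.0 kcal/mol: the two values count as about the same. For the third, in electronic energy in the gas phase, the change from B3LYP-D3(BJ)/def2-SVP to M06-2X/6-31G(d)//B3LYP-D3(BJ)/def2-SVP moves the barrier, counted from the reactant at its lowest located minimum, by 0.4 kcal/mol: the two values count as about the same. Outside that comparison, ωB97M-V/def2-TZVP, which benchmarks usually find more accurate, gives this step a reaction energy of -38.4 kcal/mol on the same geometries.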